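Notes to self on this ether rearrangement, read straight from the drawing. In `[CH2:5]=[CH:9][CH2:10][O:12][c:8]1[cH:7][cH:11][cH:2][c:13](C(F)F)[cH:3]1` the oxygen O12 sits on ring carbon C8 and carries an allyl chain: C10 is the methylene bound to oxygen, C9 the inner alkene carbon, C5 the terminal methylene end. C8 has two ring neighbours, C7 and C3, and each of them carries a hydrogen. C3 stands between C8 and C13, and C13 bears the difluoromethyl group, so that group is next door to C3 and directly across the ring from C7.

The whole step as drawn: `FC(F)[c:13]1[cH:2][cH:11][cH:7][c:8]([O:12][CH2:10][CH:9]=[CH2:5])[cH:3]1>>FC(F)[C:13]1=[CH:3][C:8](=[O:12])[C@H:7]([CH2:5][CH:9]=[CH2:10])[CH:11]=[CH:2]1`.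

Which atoms end up bonded? Walk along the chain from the ring: C7, C8, O12, C10, C9, C5. The two ends of that chain are the ones that get joined: C7-C5 forms. At the middle of the chain O12-C10 breaks, so the allyl group leaves the oxygen and is attached through its other end. Inside the allyl part the double bond moves: C9-C5 drops to a single bond and C10-C9 rises to a double bond. The carbon ring keeps its six members but is a benzene ring no longer. In `[CH2:10]=[CH:9][CH2:5][C@@H:7]1[CH:11]=[CH:2][C:13](C(F)F)=[CH:3][C:8]1=[O:12]` it carries a ketone at C8 and has double bonds between C11 and C2 and between C13 and C3. C7 is now a saturated carbon with its hydrogen still on it and the allyl group beside it, a stereocentre as drawn. C13 keeps the difluoromethyl group, and the step ends at this dienone. At the saddle point the reacting atoms C7, C8, O12, C10, C9 and C5 stand in a chair. How high is the pass through that chair?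

Energies are electronic, at B3LYP-D3(BJ)/def2-SVP; the barrier is counted from the minimum at the reactant end of the path; each number in a solvent rests on single points at the gas-phase geometries and is set against the gas phase; 0.5 kcal/mol or less counts as about the same. For this step the calculation finds a barrier of 34.6 kcal/mol in the gas phase. In the conductor-like model acetonitrile lowers the barrier by 2.3 kcal/mol and toluene lowers it by 1.2 kcal/mol. In SMD acetonitrile lowers the barrier by 1.9 kcal/mol and toluene lowers it by 0.9 kcal/mol. Which of the two continuum models is used, the conductor-like one or SMD, moves the barrier by no more than 0.5 kcal/mol for either solvent. By charge is meant the IAO charge. The labelled atoms are the ring carbons C2, C3, C7, C8, C11 and C13, the oxygen O12 and the allyl carbons C5, C9 and C10; at them C7-C5 forms, O12-C10 breaks, C8-O12, C10-C9, C11-C2 and C13-C3 each rise to a double bond, and C7-C8, C9-C5, C7-C11, C8-C3 and C2-C13 each drop to a single bond. At the transition state the labelled atoms bear 0.16 e more charge, signs aside, than at the reactant end of the path. In every 100 steps computed alike whose labelled atoms bear over 0.10 e more charge, signs aside, at the transition state, acetonitrile in the conductor-like model lowers the barrier in 64, raises it in 16 and leaves it about the same in 20: this step belongs to the 64 with the lower barrier; in SMD acetonitrile lowers this step's barrier.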